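`[Rh+2:1]<-1<-2<-3<-4(<-[n:5]5c(ccc6c(c(C(c7ccccc7)=O)sc65)NC)-c5[cH:3]ccs5)(<-[c]5(C)[c-]4(C)[c]1(C)[c]3(C)[c]52C)[O:6]C(C)=[O:4]`

Look first at what stays put on both sides: the metal Rh1, the ring nitrogen N5 held on it, and the fused frame of pyridine and thiophene with its benzoyl and methylamino groups. Here is the step: `[Rh+2:1]<-1<-2<-3<-4(<-[n:5]5c(ccc6c(c(C(c7ccccc7)=O)sc65)NC)-c5[cH:3]ccs5)(<-[c]5(C)[c-]4(C)[c]1(C)[c]3(C)[c]52C)[O:6]C(C)=[O:4]>>[Rh+2:1]<-1<-2<-3<-4<-5(<-[O:6]=C(C)[OH:4])([c:3]6c(scc6)-c6ccc7c(sc(C(c8ccccc8)=O)c7NC)[n:5]65)<-[c-]5([c]4([c]1([c]2([c]53C)C)C)C)C`

In kind, the step is a metalation of an aromatic carbon by rhodium, with the proton passed to a bound carboxylate. The ligands of Rh1 at the start include pentamethylcyclopentadienyl and acetate. The neural network potential OrbMol v2 yielded the energies and structures. The acetate sits on the metal through O6, and its other oxygen, O4, hangs free. C3 belongs to the pendant thiophene ring, on the carbon beside the one that links this ring to the pyridine.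

Which atoms move? In the drawing Rh1-C3 and H3-O4 form while C3-H3 breaks. The new bond closes a five-membered ring of Rh1, N5, the linking carbons and C3, and the acetate leaves as acetic acid, still held through O6.

Now the questions the drawing leaves open. Is C3 already waiting near the metal? At the start C3 is within reach of Rh1, a contact that is not drawn. Does the acetate have to open first? Opening the carboxylate chelate comes before this step and is not in the barrier. What is the overall charge? The whole is a cation with one charge, treated without a counterion.

Follow the metal and carbon first. Rh1-C3 is 2.65 Å in the starting form, 2.23 Å at the top of the barrier and 2.04 Å in the final form. Then the proton, on its way from carbon to oxygen. C3-H3 passes from 1.09 Å in the starting form to 1.33 Å at the top of the barrier. H3-O4 is 1.32 Å at the top of the barrier and 0.98 Å in the final form. How is the proton carried across? The angle C3-H3-O4 is 167° at the top of the barrier. What does O6 do while its partner takes the proton? In the starting form Rh1-O6 is 2.04 Å, at the top of the barrier 2.10 Å, in the final form 2.18 Å. And the anchor at N5? At the top of the barrier Rh1-N5 stands at 2.13 Å; it is 2.13 Å in the starting form and 2.12 Å in the final form. The new ring takes shape around the metal: the angle N5-Rh1-C3 is 77° at the top of the barrier and 78° in the final form. At the top of the barrier the angle O6-Rh1-C3 comes to 100°.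

Now the energies. OrbMol v2 was fitted to ωB97M-V/def2-TZVPD; a small network trained at this level on like steps corrected the electronic energies. The electronic energies include no zero-point energy, while a hydrogen moves in this step. Energies are gas-phase electronic energy, measured from the starting form. The step asks for a climb of 7.1 kcal/mol to the saddle point. The barrier is that of a single starting conformer. Counted from the start, the final form is 8.4 kcal/mol lower. That leaves 15.5 kcal/mol for the reverse step. Just this step of the cycle was calculated.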